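Student: In this allyl vinyl ether, what happens to the bonds on the way through the boat-shaped transition state, and how high is the climb?

Tutor: Let us start with what the drawing shows. The reactant is `COC(OC)/[CH:2]=[CH:8]/[O:3][CH2:1]/[CH:9]=[CH:5]/C`. O3 sits in the middle of the chain, bonded on one side to the vinyl carbon C8 and on the other to the methylene carbon C1. C8 is doubly bonded to C2, and C2 carries the dimethoxymethyl group. C1 is joined to C9, C9 is doubly bonded to C5, and C5 carries a methyl group. The product is `COC(OC)[C@H:2]([C@H:5](C)[CH:9]=[CH2:1])[CH:8]=[O:3]`. Comparing the two drawings, C2-C5 forms and O3-C1 breaks. Around them, C8-O3 rises to a double bond, C1-C9 rises to a double bond, C2-C8 drops to a single bond, and C9-C5 drops to a single bond. The six reacting atoms make up a ring at the transition state, and the shape studied is the boat.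

Somebody who saw only these structures made a forecast. The forecaster reasoned that the boat would bring the two terminal substituents closer than a chair would, so the barrier should sit above that of a simple parent compound. It thought the acetal group and the methyl group would shift this value only a little. On timing, the forecaster argued that in such rearrangements the breaking of the carbon-oxygen bond should run ahead of the making of the carbon-carbon bond, and that the boat would add to this. The forecaster pictured both bonds as partly changed at the top, so the transition state should be central. It expected the descent to the aldehyde to run in one stage, with no intermediate on the way.

Now we walk along the path. Two conventions come beforehand: energies are given in electronic energy at B3LYP-D3(BJ)/def2-SVP in the gas phase, unless something else is named, and a barrier is counted from the minimum at the reactant end of the path. Also, by bond order is meant the Wiberg bond order in the IAO basis, by charge the IAO charge.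

Look at the two ends of the chain, C2 and C5, and at the link from O3 to C1, near the reactant end of the stretch: at 2% of the stretch of the path in which the bonds change the electronic energy at B3LYP-D3(BJ)/def2-SVP in the gas phase is 15.1 kcal/mol above the minimum at the reactant end of the path, with C2-C5 at 2.73 Å (bond order 0.03), O3-C1 at 1.50 Å (0.85).

Where is the top? In the calculation, the transition state lies at 41% of the stretch of the path in which the bonds change. The climb to it comes out as a 28.4 kcal/mol barrier in electronic energy above the minimum at the reactant end of the path at B3LYP-D3(BJ)/def2-SVP in the gas phase. On the same geometries, the second level yields a 35.1 kcal/mol barrier in electronic energy above the minimum at the reactant end of the path at ωB97M-V/def2-TZVP//B3LYP-D3(BJ)/def2-SVP in the gas phase. As to the height, the blind forecast of 33.0 kcal/mol for the barrier in electronic energy above the minimum at the reactant end of the path at B3LYP-D3(BJ)/def2-SVP in the gas phase lies 4.6 kcal/mol over the calculated value.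

Which of the two bonds has come further there? The computed bond orders say that O3-C1 is further along than C2-C5 at the transition state. The midpoints of the two changes can be located as well: O3-C1 is half changed at 32% of the stretch of the path in which the bonds change, and C2-C5 is half changed at 58% of that stretch. Concerning the sequence, the blind forecast that O3-C1 would change before C2-C5 along the path holds: along the path O3-C1 changes before C2-C5. The forecast that the transition state would be central holds: judged by how far the bond changes have come, the transition state is central.

Past the top, keep your eye on the same two distances on the product side: at 76% of the stretch of the path in which the bonds change the electronic energy at B3LYP-D3(BJ)/def2-SVP in the gas phase is 18.2 kcal/mol above the minimum at the reactant end of the path, with C2-C5 at 2.04 Å (bond order 0.68), O3-C1 at 2.40 Å (0.06).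

What remains is the form of the whole path, and here the blind forecast that the path would run in one stage holds: the path has a single stage.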